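Both alkene partners are five-membered ring ketones with one group on the alkene carbon next to the ketone carbon: `CO[C:9]1=[CH:8]CCC1=O` has a methoxy group on C9, and `O=C1CC[CH:8]=[C:9]1Br` has a bromine atom on that same carbon. The other alkene carbon, C8, carries a hydrogen. The second partner is the same in both reactions, the nitrile oxide `C=C[C:4]#[N+:3][O-:5]`, with a vinyl group on C4. The methoxy member's step, with the reacting atoms labelled, is `C=C[C:4]#[N+:3][O-:5].CO[C:9]1=[CH:8]CCC1=O>>C=C[C:4]1=[N:3][O:5][C@@:9]2(OC)C(=O)CC[C@@H:8]12`, and the bromo member's is `C=C[C:4]#[N+:3][O-:5].O=C1CC[CH:8]=[C:9]1Br>>C=C[C:4]1=[N:3][O:5][C@:9]2(Br)C(=O)CC[C@H:8]12`. Two bonds form, C4-C8 and O5-C9, and a ring of five atoms closes. The one group that differs therefore sits directly on an atom that gains a bond.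

From the structures one would expect the nitrile oxide to give electrons into the empty orbital of the ketone's alkene, and anything keeping that alkene short of electrons should help. The forecaster reasoned that bromine would pull electrons out of the alkene and keep C8 a good target. The methoxy oxygen should feed its lone pair into the double bond and, the forecaster mistakenly thought, on to the ketone (with the group on C9, the lone pair can reach C8 but not the carbonyl). That should push the empty orbital up and leave C8 a poorer target. The forecaster argued that this feeding would steady the methoxy partner before reaction and would have to be given up as C9 takes on its new bond. The forecaster concluded that the bromo member would have the lower barrier and guessed a size for the gap between the two.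

Unless something else is named, an energy here is an electronic energy at ωB97M-V/def2-TZVP on geometries from B3LYP-D3(BJ)/def2-SVP in the gas phase, and a barrier is counted from the separated molecules. The blind forecast that the bromo member would have the lower barrier does not hold: the barrier in electronic energy above the separated molecules at ωB97M-V/def2-TZVP//B3LYP-D3(BJ)/def2-SVP in the gas phase for the bromo member, 14.1 kcal/mol, is higher than that for the methoxy member, 11.5 kcal/mol. On the size of the difference, the blind forecast of 2.5 kcal/mol for the gap by which the bromo member would lie below the other, both barriers taken in electronic energy above the separated molecules at ωB97M-V/def2-TZVP//B3LYP-D3(BJ)/def2-SVP in the gas phase, came out 5.1 kcal/mol too large. Set side by side, the barrier in electronic energy above the separated molecules at ωB97M-V/def2-TZVP//B3LYP-D3(BJ)/def2-SVP in the gas phase of the methoxy member lies 2.6 kcal/mol below that of the bromo member.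

Now the two transition states, where by bond order is meant the Wiberg bond order in the IAO basis, by charge the IAO charge, at B3LYP-D3(BJ)/def2-SVP. The changed group stands on C9, and the bond to ask about next is O5-C9. In the calculation, O5-C9 at the transition state of the bromo member, 2.46 Å, is shorter than that bond at the transition state of the methoxy member, 2.58 Å. Then comes the partner bond at the other end of the new ring: C4-C8 at the transition state of the bromo member, 2.11 Å, is shorter than that bond at the transition state of the methoxy member, 2.20 Å. Taking each member alone, C4-C8 is further along than O5-C9 at the transition state of the methoxy member, and at the transition state of the bromo member, O5-C9 is less advanced than C4-C8. The transition state is early in both members.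

Charges come next, starting at the carbon that holds the group: the charge on C9 at the transition state of the methoxy member, 0.17 e, is more positive than that at the transition state of the bromo member, -0.11 e. On the oxygen joining it, the charge on O5 at the transition state of the bromo member, -0.28 e, is more positive than that at the transition state of the methoxy member, -0.34 e. At the other pair of reacting atoms, the charge on C8 at the transition state of the methoxy member, -0.17 e, is more negative than that at the transition state of the bromo member, -0.13 e, and the charge on C4 at the transition state of the bromo member, 0.03 e, and that at the transition state of the methoxy member, 0.03 e, are about the same.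

The step ends at the ring-fused products `C=CC1=NO[C@@]2(OC)C(=O)CC[C@@H]12` and `C=CC1=NO[C@]2(Br)C(=O)CC[C@H]12`, and the reaction energy in electronic energy between the separate, relaxed molecules of the two sides at ωB97M-V/def2-TZVP//B3LYP-D3(BJ)/def2-SVP in the gas phase for the bromo member, -44.9 kcal/mol, is higher than that for the methoxy member, -47.7 kcal/mol. At the level used for the geometries, the barrier in electronic energy above the separated molecules at B3LYP-D3(BJ)/def2-SVP in the gas phase for the bromo member, 8.3 kcal/mol, is higher than that for the methoxy member, 4.2 kcal/mol.

And the C4-C8 distance at the transition state, how does it go with the barrier?

In this pair the lower barrier in electronic energy above the separated molecules at ωB97M-V/def2-TZVP//B3LYP-D3(BJ)/def2-SVP in the gas phase goes with the longer C4-C8 distance at the transition state.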